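Study notes, starting from the groups at the reacting atoms, as drawn: `COC(=O)[C:8]1=[C:2](c2ccco2)[O:6][C:7](=[O:3])[C:9]1=[O:4]>>COC(=O)[C:8]([C:2](c1ccco1)=[O:6])=[C:9]=[O:4].[C-:7]#[O+:3]`.

The step drawn here, read from left to right, is a loss of carbon monoxide from a furan-2,3-dione to an alpha-oxoketene.

In the reactant, C8 carries the methyl ester group and C2 carries the furan ring, attached through the furan carbon next to the furan oxygen. C8 and C2 share a double bond. The reactant's dione ring has five members, four carbons and one oxygen. By label, C2 is bonded to O6, O6 to C7, C7 to C9, and C9 to C8. C7 bears the carbonyl oxygen O3 and C9 bears the carbonyl oxygen O4, giving two neighbouring carbonyl carbons in the ring.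

Two bonds break, O6-C7 and C7-C9, and both belong to C7. This carbon leaves with O3 as `[C-:7]#[O+:3]`, drawn with a formal negative charge on C7 and a formal positive charge on O3. C7-O3 is a double bond in the reactant and a triple bond in that product. No bond forms between atoms that were unbonded in the reactant.

The ring opens, and the remaining atoms make up `COC(=O)[C:8]([C:2](c1ccco1)=[O:6])=[C:9]=[O:4]`. O6-C2 rises to a double bond, which makes C2 a ketone carbon bearing the furan ring. C8-C2 drops to a single bond. C9-C8 rises to a double bond, and C8, C9 and O4 make up the ketene unit. In the open product, C8 is bonded to the ester carbon, C2 and C9.

A solvent model enters by single points alone, on the geometries optimised in the gas phase; each barrier stands above the reactant at its lowest located minimum; one level serves throughout, B3LYP-D3(BJ)/def2-SVP, and the energies are electronic.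

This step has a barrier of 35.6 kcal/mol in a conductor-like polarizable continuum model of acetonitrile and one of 36.3 kcal/mol in the SMD (solvation model based on density) continuum model of acetonitrile; the shift with the change of model is +0.7 kcal/mol.

Among the steps counted for the class, 368 in all, the barrier shifts by a median of +1.2 kcal/mol, in eight of ten steps by +0.9 kcal/mol to +1.5 kcal/mol; this step is one of the counted; it lies below that span.

If a further step of this class is in question, to get the barrier in the SMD model of acetonitrile, add 1.2 kcal/mol to the one in the conductor-like model of acetonitrile; the margin that goes with the estimate is 0.3 kcal/mol (so far does the span reach from its median); the margin tells how well the one model's barrier can stand in for the other's, nothing on either model's accuracy.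

On the present step 35.6 kcal/mol plus 1.2 kcal/mol comes out at 36.8 kcal/mol, beside 36.3 kcal/mol computed in the SMD model of acetonitrile; the two lie 0.5 kcal/mol apart, outside the margin; without the 1.2 kcal/mol of the rule the gap is 0.7 kcal/mol.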